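`O=[c:6]1[o:9][n:3][c:8](-[c:1]2ccc(Oc3ccccc3)nc2)[o:4]1`

Four bonds are in question: C1-N3 forms, while C1-C8, N3-O9 and C6-O4 break. Take nothing on trust and read the step as drawn: `O=[c:6]1[o:9][n:3][c:8](-[c:1]2ccc(Oc3ccccc3)nc2)[o:4]1>>O=[C:6]=[O:9].c1ccc(Oc2cc[c:1]([N:3]=[C:8]=[O:4])cn2)cc1`. The step drawn here, read from left to right, is a loss of carbon dioxide from a dioxazolone to an isocyanate (the Lossen type).

Check the drawing atom by atom. The reactant holds a five-membered ring. Its atoms run C6, O9, N3, C8, O4 and back to C6, and C6 also carries a doubly bonded oxygen outside the ring. C8 bears the pyridine ring through C1, and that pyridine ring carries the phenoxy group. N3-O9 and C6-O4 lie in the ring; C1-C8 lies outside it. On the right, C1 is bonded to N3, N3 to C8 and C8 to O4, while C6 leaves with O9 and its other oxygen as carbon dioxide. So C1 has to change partners, from C8 to N3. C8-O4 rises to a double bond, and O9-C6 rises to a double bond. The drawing ends there: it says nothing on how these changes are spread along the path.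

Before any number, the terms have to be pinned down: charges are IAO charges and bond orders are Wiberg bond orders in the IAO basis. The same care goes for the energies: unless something else is named, an energy here is an electronic energy at B3LYP-D3(BJ)/def2-SVP in the gas phase, and a barrier is counted from the minimum at the reactant end of the path.

Look now at the ring bonds N3-O9 and C6-O4, and at the gap between C1 and N3. How long are they at this point on the climb? At 26% of the stretch of the path in which the bonds change the electronic energy at B3LYP-D3(BJ)/def2-SVP in the gas phase is 38.4 kcal/mol above the minimum at the reactant end of the path, with C1-N3 at 2.23 Å (bond order 0.09), C1-C8 at 1.50 Å (0.92), N3-O9 at 1.80 Å (0.55), C6-O4 at 1.95 Å (0.36). Where, on that same stretch, does the transition state lie? The transition state lies at 35% of the stretch of the path in which the bonds change. How high does a sceptic have to climb to reach it? The climb comes out as a barrier of 41.0 kcal/mol in electronic energy above the minimum at the reactant end of the path at B3LYP-D3(BJ)/def2-SVP in the gas phase. Beside it stands a barrier of 44.1 kcal/mol in electronic energy above the minimum at the reactant end of the path at ωB97M-V/def2-TZVP//B3LYP-D3(BJ)/def2-SVP in the gas phase.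

Those are heights. How far have the bonds themselves gone at that saddle point? The four forming and breaking bonds have made 45% of their change in bond order at the transition state, on average: by that measure (under 40% early, over 60% late) it is central; where it lies on the way, in per cent of the stretch, is another measure. Do the four bonds change together, or one after the other? Along the path N3-O9 changes before C1-N3, and along the path C1-C8 lags behind C6-O4. Along the path the bonds change in one stage.

Now C1 again, the atom that has to change partners. What do C1-N3 and C1-C8 look like towards the close of the stretch? At 98% of the stretch of the path in which the bonds change the electronic energy at B3LYP-D3(BJ)/def2-SVP in the gas phase is 14.0 kcal/mol below the minimum at the reactant end of the path, with C1-N3 at 1.45 Å (bond order 0.92), C1-C8 at 2.03 Å (0.09), N3-O9 at 2.71 Å (0.00), C6-O4 at 2.57 Å (0.01). At 98% of that stretch the path is not yet at its end: the energy there lies 31.2 kcal/mol above the minimum at the product end of the path. The calculation finds a reaction energy in electronic energy between the minima at the two ends of the path at B3LYP-D3(BJ)/def2-SVP in the gas phase that comes to -45.2 kcal/mol.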